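The reactant `CO/[CH:6]=[CH:5]/[O:2][CH2:1]/[CH:3]=[CH:4]/C` is a chain in which the oxygen O2 joins two unsaturated arms. On one side O2 is bonded to C5, which is doubly bonded to C6, and C6 carries a methoxy group. On the other side O2 is bonded to the methylene carbon C1, which is followed by the double bond between C3 and C4, and C4 carries a methyl group.

Which bonds must change to reach `CO[C@H:6]([C@@H:4](C)[CH:3]=[CH2:1])[CH:5]=[O:2]`? C6-C4 forms and O2-C1 breaks. C5-O2 rises to a double bond and C1-C3 rises to a double bond. C6-C5 drops to a single bond and C3-C4 drops to a single bond. The reacting atoms form a ring of six atoms at the transition state, in a chair shape.

What would one expect from the structures alone? The forecaster reasoned that the methoxy group on C6 acts as a donor and should bring the barrier somewhat below that of the unsubstituted parent ether. It reasoned that the methyl group on C4 would matter little for the height. The forecaster thought that the same donor would support positive character at C6 while the new carbon-carbon bond is still long, so it expected the cleavage of O2-C1 to run ahead of the closing of C6-C4. The forecaster argued that the formation of a carbonyl group should release energy, and it judged that advanced cleavage with little bond formation would place the transition state centrally. A single pericyclic step was expected to run in one stage.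

How is the path to be measured? For the energies, what follows is electronic energy at B3LYP-D3(BJ)/def2-SVP in the gas phase wherever nothing else is named, with each barrier counted from the minimum at the reactant end of the path. For the bonds, the bond orders are of Wiberg's kind, in the IAO basis and the charges are IAO charges.

How high is the top of the path? The saddle point of the chair stands at a barrier of 21.6 kcal/mol in electronic energy above the minimum at the reactant end of the path at B3LYP-D3(BJ)/def2-SVP in the gas phase. On the same geometry the second method yields a barrier of 28.8 kcal/mol in electronic energy above the minimum at the reactant end of the path at ωB97M-V/def2-TZVP//B3LYP-D3(BJ)/def2-SVP in the gas phase. On the height: the blind forecast of 27.0 kcal/mol for the barrier in electronic energy above the minimum at the reactant end of the path at B3LYP-D3(BJ)/def2-SVP in the gas phase came out 5.4 kcal/mol too high.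

Where along the path does that top lie? The transition state comes at 41% of the stretch of the path in which the bonds change. As to its position, the blind forecast that the transition state would be central holds: judged by how far the bond changes have come, the transition state is central.

How do the two sigma bonds of the ring stand just past the top? The thing to look at is the gap between O2 and C1 against the gap between C6 and C4: at 51% of the stretch of the path in which the bonds change the electronic energy at B3LYP-D3(BJ)/def2-SVP in the gas phase is 20.8 kcal/mol above the minimum at the reactant end of the path, with C6-C4 at 2.30 Å (bond order 0.37), O2-C1 at 2.15 Å (0.25).

Do the two bonds change one after the other? O2-C1 reaches half of its change at 33% of the stretch of the path in which the bonds change, and C6-C4 reaches half of its change at 60% of that stretch. The blind forecast that O2-C1 would change before C6-C4 along the path holds: along the path O2-C1 changes before C6-C4.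

Is there any pause between the two changes? The forecast that the path would run in one stage holds: the path has a single stage.

What remains to look at is the product end, where C6 and C4 sit close and the oxygen has left C1: at 97% of the stretch of the path in which the bonds change the electronic energy at B3LYP-D3(BJ)/def2-SVP in the gas phase is 1.0 kcal/mol below the minimum at the reactant end of the path, with C6-C4 at 1.66 Å (bond order 0.87), O2-C1 at 2.55 Å (0.03).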